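Start with what sits around the reacting atoms in `CC(C)CC[CH:5]=[O+:6][BH3-:8]>>CC(C)CC[CH2:5][O:6][BH2:8]`. C5 carries one hydrogen and an alkyl chain, and it is double-bonded to O6. O6 bears a formal positive charge and is joined to B8, which bears a formal negative charge and three hydrogens, H8 among them. What has to change? H8-C5 forms, B8-H8 breaks, and C5-O6 drops to a single bond.

The step drawn here, read from left to right, is a hydride shift from boron to carbon in the Lewis adduct of a borane and a carbonyl compound.

What could you say before any calculation? The forecaster reasoned that the charged oxygen made C5 strongly electrophilic. It thought the hydrogens on boron were hydridic. The migrating hydrogen would have to bridge two atoms held apart by the boron-oxygen linkage, so the transition state should be compressed. The alkyl chain should neither raise nor lower the barrier much. A good hydride donor and an activated carbon should ease the shift, but the compressed geometry should keep the barrier from vanishing. For the overall energy the forecaster reasoned that a weak dative contact and B8-H8 would be exchanged for a strong covalent boron-oxygen bond and H8-C5. It expected the collapse to a neutral product to relieve the charge separation.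

How high is the climb, then? Energies are given in electronic energy at ωB97M-V/def2-TZVP//B3LYP-D3(BJ)/def2-SVP in the gas phase, unless something else is named, and a barrier is counted from the reactant at its lowest located minimum. The calculation gives a 14.5 kcal/mol barrier in electronic energy above the reactant at its lowest located minimum at ωB97M-V/def2-TZVP//B3LYP-D3(BJ)/def2-SVP in the gas phase. The blind forecast of 11.0 kcal/mol for the barrier in electronic energy above the reactant at its lowest located minimum at ωB97M-V/def2-TZVP//B3LYP-D3(BJ)/def2-SVP in the gas phase came out 3.5 kcal/mol too low.

But which barrier do you mean? Bring in the vibrations at rest and you reach a 13.3 kcal/mol barrier in electronic energy with zero-point energy above the reactant at its lowest located minimum at ωB97M-V/def2-TZVP//B3LYP-D3(BJ)/def2-SVP in the gas phase. Next comes a 13.1 kcal/mol barrier in enthalpy above the reactant at its lowest located minimum at ωB97M-V/def2-TZVP//B3LYP-D3(BJ)/def2-SVP in the gas phase. The step then shows a 13.2 kcal/mol barrier in free energy (harmonic, 1 atm) above the reactant at its lowest located minimum at ωB97M-V/def2-TZVP//B3LYP-D3(BJ)/def2-SVP in the gas phase. Going from electronic energy to free energy (harmonic, 1 atm) at B3LYP-D3(BJ)/def2-SVP in the gas phase lowers the barrier, counted from the reactant at its lowest located minimum, by 1.3 kcal/mol. Treat the low modes differently and you have a 13.3 kcal/mol barrier in free energy (low modes after Grimme, 1 atm) above the reactant at its lowest located minimum at ωB97M-V/def2-TZVP//B3LYP-D3(BJ)/def2-SVP in the gas phase.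

What is a standard state? It is the reference concentration or pressure at which every species is counted, for a dissolved species usually a fixed molarity. Change that reference and you find a 13.2 kcal/mol barrier in free energy (harmonic, 1 M) above the reactant at its lowest located minimum at ωB97M-V/def2-TZVP//B3LYP-D3(BJ)/def2-SVP in the gas phase. With both changes you arrive at a 13.3 kcal/mol barrier in free energy (low modes after Grimme, 1 M) above the reactant at its lowest located minimum at ωB97M-V/def2-TZVP//B3LYP-D3(BJ)/def2-SVP in the gas phase.

Now keep the structures and change the method. With the saddle point and the minima on both sides kept as optimised at B3LYP-D3(BJ)/def2-SVP, the barrier in electronic energy above the reactant at its lowest located minimum in the gas phase comes to 16.2 kcal/mol at B3LYP-D3(BJ)/def2-SVP, 15.8 kcal/mol at B3LYP-D3(BJ)/6-31G(d), 14.7 kcal/mol at M06-2X/6-311+G(d,p), 15.0 kcal/mol at PBE0-D3(BJ)/def2-SVP and 14.5 kcal/mol at ωB97M-V/def2-TZVP. Take each change in turn. In electronic energy in the gas phase, the change from B3LYP-D3(BJ)/def2-SVP to B3LYP-D3(BJ)/6-31G(d)//B3LYP-D3(BJ)/def2-SVP moves the barrier, counted from the reactant at its lowest located minimum, by 0.4 kcal/mol, which counts as about the same. In electronic energy in the gas phase, the change from B3LYP-D3(BJ)/def2-SVP to PBE0-D3(BJ)/def2-SVP//B3LYP-D3(BJ)/def2-SVP lowers the barrier, counted from the reactant at its lowest located minimum, by 1.2 kcal/mol. In electronic energy in the gas phase, the change from B3LYP-D3(BJ)/def2-SVP to M06-2X/6-311+G(d,p)//B3LYP-D3(BJ)/def2-SVP lowers the barrier, counted from the reactant at its lowest located minimum, by 1.5 kcal/mol.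

And what does a surrounding continuum do? Going from the gas phase to a conductor-like polarizable continuum model of toluene at B3LYP-D3(BJ)/def2-SVP, in electronic energy, raises the barrier, counted from the reactant at its lowest located minimum, by 1.5 kcal/mol, and going from the gas phase to the SMD (solvation model based on density) continuum model of toluene at B3LYP-D3(BJ)/def2-SVP, in electronic energy, raises the barrier, counted from the reactant at its lowest located minimum, by 1.4 kcal/mol. For the other medium, going from the gas phase to a conductor-like polarizable continuum model of acetonitrile at B3LYP-D3(BJ)/def2-SVP, in electronic energy, raises the barrier, counted from the reactant at its lowest located minimum, by 2.7 kcal/mol, and going from the gas phase to the SMD (solvation model based on density) continuum model of acetonitrile at B3LYP-D3(BJ)/def2-SVP, in electronic energy, raises the barrier, counted from the reactant at its lowest located minimum, by 3.2 kcal/mol.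

Where does the step lead? The path ends with a reaction energy in electronic energy between the minima at the two ends of the path at ωB97M-V/def2-TZVP//B3LYP-D3(BJ)/def2-SVP in the gas phase that comes to -37.5 kcal/mol. The calculation also has a reaction energy in electronic energy between the minima at the two ends of the path at B3LYP-D3(BJ)/def2-SVP in the gas phase that comes to -37.1 kcal/mol. It further finds a reaction energy in electronic energy between the separate, relaxed molecules of the two sides at ωB97M-V/def2-TZVP//B3LYP-D3(BJ)/def2-SVP in the gas phase that comes to -37.2 kcal/mol. The blind forecast of -45.0 kcal/mol for the reaction energy in electronic energy between the separate, relaxed molecules of the two sides at ωB97M-V/def2-TZVP//B3LYP-D3(BJ)/def2-SVP in the gas phase came out 7.8 kcal/mol too low.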